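A: On the left of `CCC/[C:1](=[C:9](\C)[CH-:4][N+:2]#[C:6]C)[CH3:10]>>CCC[C:1](/[C:9](C)=[CH:4]\[N:2]=[CH:6]\C)=[CH2:10]`, C10 is a methyl carbon on C1, and C1 also carries a propyl chain. C1 is double-bonded to C9, which holds a methyl group and C4. C4 bears the formal negative charge and is bonded to N2, which bears the formal positive charge, and N2 is triple-bonded to C6, which holds a methyl group.

B: And the bonds that must change?

A: H10 leaves C10 and ends on C6: H10-C10 breaks and H10-C6 forms. C10-C1 rises to a double bond, C9-C4 rises to a double bond, C1-C9 drops to a single bond, and N2-C6 drops to a double bond. As drawn, from left to right, this step is a [1,6] shift of hydrogen from a methyl group, cis to the dipole on the far carbon of the vinyl group, to the nitrile carbon of a C-vinyl nitrile ylide, giving a 2-azatriene.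

B: Where does H10 stand at the transition state, and how far has each of its two bonds come?

A: By bond order is meant the Wiberg bond order in the IAO basis, by charge the IAO charge, at B3LYP-D3(BJ)/def2-SVP. The optimised saddle point has H10-C6 at 1.45 Å and H10-C10 at 1.29 Å at the transition state. H10-C6 has made 40% of its change in bond order, and H10-C10 has made 42% of its change in bond order. At the transition state, H10-C10 and H10-C6 are about equally far along.

B: Where does that put the saddle point between reactant and product, and is there any pause along the path?

A: The transition state is central, and along the path the bonds change in one stage.

B: What of the chain between C1 and N2? N2-C4 is drawn single on both sides.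

A: At that geometry the chain has a C9-C4 bond order of 1.29 at the transition state and a C1-C9 bond order of 1.48, beside an N2-C4 bond order of 1.40.

B: What charge does H10 carry on its way across, and what happens at the carbon that receives it?

A: For the migrating atom the calculation has H10 with a charge of 0.13 e at the reactant end of the path, then H10 with a charge of 0.12 e at the transition state. The receiving end shows C6 with a charge of -0.05 e at the reactant end of the path, then C6 with a charge of 0.03 e at the transition state.

B: How high is the climb to the saddle point?

A: The setting, unless another is named: electronic energy, ωB97M-V/def2-TZVP//B3LYP-D3(BJ)/def2-SVP, the gas phase, with a barrier measured from the minimum at the reactant end of the path. The step costs a barrier of 13.4 kcal/mol at ωB97M-V/def2-TZVP//B3LYP-D3(BJ)/def2-SVP in the gas phase, in electronic energy, above the minimum at the reactant end of the path.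

B: And where does it end?

A: The path ends at `C=C(CCC)/C(C)=C\N=C\C`, with a -24.3 kcal/mol reaction energy at ωB97M-V/def2-TZVP//B3LYP-D3(BJ)/def2-SVP in the gas phase, in electronic energy, between the minima at the two ends of the path.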